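How far does the barrier of this step depend on the kind of calculation that is used to obtain it? Start with the groups on the reacting atoms in the reaction as drawn, `FC(F)[C:7]#[N+:6][S-:3].COC(=O)[C:8]#[C:2]C(F)(F)F>>COC(=O)[c:8]1[c:7](C(F)F)[n:6][s:3][c:2]1C(F)(F)F`. As drawn, from left to right, this step is a 1,3-dipolar cycloaddition of a nitrile sulfide to an alkyne. The nitrile sulfide is a three-atom chain, with C7, N6 and S3 in a row. C7 carries a difluoromethyl group and is joined by a triple bond to N6. N6 bears a formal positive charge, and S3, at the other end of the chain, bears a formal negative charge and has no further substituent. The alkyne has its triple bond between C8 and C2. C8 carries a methyl ester group, attached through the carbonyl carbon, and C2 carries a trifluoromethyl group. Neither alkyne carbon bears a hydrogen. The two ends of the alkyne differ, and the two ends of the chain differ as well, so two pairings can be drawn. This step joins C7 to C8 and S3 to C2: C7-C8 forms, and S3-C2 forms. Each of these two new bonds links one molecule to the other. N6 takes part in neither of them. C7-N6 and C8-C2, each drawn as a triple bond on the left, stand as ring bonds on the right, and neither breaks. The product has a new five-membered ring, running through C8, C7, N6, S3 and C2, and it carries no formal charges. In that ring C7 keeps its difluoromethyl group, C8 its ester group and C2 its trifluoromethyl group, while S3 is bonded to N6 and C2. Electronic energies in the gas phase, barriers from the complex of the two partners; both levels on geometries from B3LYP-D3(BJ)/def2-SVP. From the separated molecules this step's barrier at B3LYP-D3(BJ)/def2-SVP reads -2.5 kcal/mol: the minus sign means that the saddle point lies below them; they first bind to a complex 10.0 kcal/mol below them, and from that complex the barriers here are counted. One caution: in a basis of this size each partner borrows the other's basis functions once the two are close, which lowers the complex and the transition state by a few kcal/mol against the separated molecules (basis-set superposition). -0.1 kcal/mol: by so much this step's barrier moves from B3LYP-D3(BJ)/def2-SVP, 7.5 kcal/mol, to B3LYP-D3(BJ)/def2-TZVP, 7.4 kcal/mol. The 363 steps of its class computed alike show +0.5 kcal/mol in the median for that change, eight of ten between -0.4 kcal/mol and +1.0 kcal/mol: this step lies inside that span. A small median move, +0.5 kcal/mol: what counts on a next step of this class computed alike is the allowance, 0.9 kcal/mol around the barrier at B3LYP-D3(BJ)/def2-SVP with the median added: it held in eight of ten or more of these steps. For this step the sum is 8.0 kcal/mol and the barrier at B3LYP-D3(BJ)/def2-TZVP 7.4 kcal/mol: 0.6 kcal/mol apart, within the allowance; with nothing added the two barriers lie 0.1 kcal/mol apart; this step is one of the 363 steps counted.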